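`FC(F)(F)[C:8]1=[C:5](c2ccccc2)[O:6][C:1](=[O:4])[C:10]1=[O:2]>>[O+:4]#[C-:1].FC(F)(F)[C:8]([C:5](c1ccccc1)=[O:6])=[C:10]=[O:2]`

`c1ccc([C:5]2=[C:8](C3CCC3)[C:10](=[O:2])[C:1](=[O:4])[O:6]2)cc1>>[O+:4]#[C-:1].c1ccc([C:5](=[O:6])[C:8](C2CCC2)=[C:10]=[O:2])cc1`

Read from left to right, both reactions drawn here are of one class: each is a loss of carbon monoxide from a furan-2,3-dione to an alpha-oxoketene.

The two structures differ at one position: C8 bears a trifluoromethyl group in the trifluoromethyl member and a cyclobutyl group in the cyclobutyl member. Everything else in the two drawings is identical. Each reactant is a five-membered ring of four carbons and one oxygen, with a phenyl group on one ring carbon. In that ring, C5 carries the phenyl group and is double-bonded to C8. C5 is also bonded to the ring oxygen O6, and O6 to C1, a carbonyl carbon with its oxygen O4. C1 is bonded to C10, another carbonyl carbon with its oxygen O2, and C10 is bonded to C8. Two bonds break in both reactions, O6-C1 and C1-C10, and none forms. The ring opens, and C1 with O4 is set free as carbon monoxide. In the carbon monoxide, C1-O4 rises to a triple bond; in the open fragment, O6-C5 rises to a double bond, C8-C5 drops to a single bond and C10-C8 rises to a double bond. That fragment is the alpha-oxoketene: C5 is a ketone carbon bearing the phenyl group, C10 with O2 is the ketene end, and C8 joins the two. The changed group stands on C8, an atom at neither end of a breaking bond and directly bonded to C10, one end of C1-C10.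

All barriers here are electronic energies in the gas phase; gaps of 1.0 kcal/mol or less are left uncalled; no structure is optimised anew for either level: the geometries are those of B3LYP-D3(BJ)/def2-SVP; the two barriers have one kind of zero: the reactant at its lowest located minimum.

At B3LYP-D3(BJ)/def2-SVP one finds a barrier of 32.1 kcal/mol for the trifluoromethyl member and of 34.2 kcal/mol for the cyclobutyl member; between the two lies a gap of 2.1 kcal/mol, the trifluoromethyl member being the lower.

The trifluoromethyl member's barrier stands at 28.3 kcal/mol and the cyclobutyl member's at 30.1 kcal/mol at B3LYP-D3(BJ)/def2-TZVP; the gap is 1.8 kcal/mol, and the lower barrier is the trifluoromethyl member's.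

From B3LYP-D3(BJ)/def2-SVP to B3LYP-D3(BJ)/def2-TZVP the trifluoromethyl member's barrier moves by -3.8 kcal/mol and the cyclobutyl member's by -4.1 kcal/mol; the gap between the two, counted as the cyclobutyl member's barrier less the trifluoromethyl member's, changes from +2.1 kcal/mol to +1.8 kcal/mol, by 0.3 kcal/mol.

Over 345 counted pairs, made of 238 reactions of this class, barriers move by 3.4 kcal/mol in the median, gaps by 0.2 kcal/mol, each taken without its sign; in eight of ten pairs the gap moves by 0.7 kcal/mol at most; the order that is called at B3LYP-D3(BJ)/def2-SVP, in 196 pairs, stands at B3LYP-D3(BJ)/def2-TZVP in 179, is turned round in none and is too close to call in 17; the count holds this pair too.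

Should a further pair of this class come up, the gap at B3LYP-D3(BJ)/def2-TZVP is usually found within 0.7 kcal/mol of the gap at B3LYP-D3(BJ)/def2-SVP; the barriers themselves move at least twice as far: 3.4 kcal/mol in the median against 0.2 kcal/mol; these numbers are on the change of level alone, not on how true either level is.

This pair's own move of the gap, 0.3 kcal/mol, lies within the 0.7 kcal/mol of eight in ten; the pair's order holds: the trifluoromethyl member has the lower barrier at B3LYP-D3(BJ)/def2-SVP and at B3LYP-D3(BJ)/def2-TZVP.

How often such an estimate holds was counted on some computed cases of the class; for further cases it may hold less often.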